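The forecaster pictured a single fragmentation through a ring of four atoms. I start there and read the structures myself. The step is `CCN[C:6](=O)[O:3][CH3:9]>>CCN[CH:6]=O.[O:3]=[CH2:9]`. C6 carries the carbonyl oxygen, the nitrogen of the ethylamino group and O3. O3 links C6 to C9. C9 is a methyl carbon, and H9 is one of its hydrogens. On the product side, `CCN[CH:6]=O` holds the former H9 on C6, and `[CH2:9]=[O:3]` holds O3 and C9. I count the changes. C6-H9 forms. C9-H9 breaks. C6-O3 breaks. O3-C9 rises to a double bond. One bond forms and two break.

Now the reasoning on the height. The forecaster reasoned that the orbitals would strongly disfavour a four-centre shift of this kind. It expected the substituents to make the step harder. The forecaster reasoned that H9 would move as a hydride toward C6, so C6 would have to be electrophilic. It thought the lone pair on the nitrogen would lower that electrophilicity. It mistakenly thought the same lone pair would strengthen C6-O3, when in fact that lone pair strengthens the bond from C6 to nitrogen and competes with donation from O3. The forecaster judged that C9 would offer the departing hydrogen no activating help. The forecaster concluded that the cost would exceed that of a simple ester.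

Then the saddle point. C6-O3 should be stretched from its normal single-bond length. C9-H9 should be elongated and still unbroken. It guessed a value for the barrier and a value for each of those two lengths. The forecaster reasoned that the hydrogen transfer and the carbon-oxygen cleavage would proceed together. It argued that the product side would not be strongly exothermic. The saddle point should therefore be central.

That is the forecast. Now I go to the calculation, and I take the height of the saddle point. For the energies, unless something else is named, an energy here is an electronic energy at ωB97M-V/def2-TZVP on geometries from B3LYP-D3(BJ)/def2-SVP in the gas phase, and a barrier is counted from the minimum at the reactant end of the path. In the calculation, the barrier in electronic energy above the minimum at the reactant end of the path in the gas phase, always with the saddle point and the minima on both sides as optimised at B3LYP-D3(BJ)/def2-SVP, comes to 92.2 kcal/mol at B3LYP-D3(BJ)/def2-SVP, 95.7 kcal/mol at M06-2X/def2-TZVP and 93.3 kcal/mol at ωB97M-V/def2-TZVP. For that height, the blind forecast of 79.0 kcal/mol for the barrier in electronic energy above the minimum at the reactant end of the path at ωB97M-V/def2-TZVP//B3LYP-D3(BJ)/def2-SVP in the gas phase came out 14.3 kcal/mol too low. I note the two ends of the path as well: the step carries a reaction energy of 27.0 kcal/mol in electronic energy between the minima at the two ends of the path at ωB97M-V/def2-TZVP//B3LYP-D3(BJ)/def2-SVP in the gas phase.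

Now I go to the geometry. I take C9-H9. The calculation has C9-H9 measuring 1.10 Å at the reactant end of the path, and the optimised saddle point has C9-H9 measuring 1.30 Å at the transition state. The forecast of 1.40 Å for C9-H9 came out 0.10 Å too long, which counts as a hit.

I turn to C6-O3. The computed path starts with C6-O3 measuring 1.36 Å at the reactant end of the path and reaches C6-O3 measuring 1.97 Å at the transition state. For this bond, the forecast of 1.82 Å for C6-O3 came out 0.15 Å too short, which counts as a hit.

C6-H9 is the bond that forms. I read C6-H9 measuring 1.49 Å, against C6-H9 measuring 1.12 Å at the product end of the path. C6-H9 at the transition state, 1.49 Å, is longer than C9-H9, 1.30 Å.

I check the motion at the saddle point. The structure has a single imaginary frequency of 1274i cm-1. Which bonds move in that mode? C6-H9 makes up 63% of the stretching of the three forming and breaking bonds in the imaginary mode, C9-H9 makes up 33% of the stretching of the three forming and breaking bonds in the imaginary mode, and C6-O3 makes up 4% of the stretching of the three forming and breaking bonds in the imaginary mode.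

The lengths are done. I want the bonding itself. For the bond orders, the charges are IAO charges and the bond orders are of Wiberg's kind, in the IAO basis, at B3LYP-D3(BJ)/def2-SVP. The saddle point shows a C6-H9 bond order of 0.30 at the transition state, a C9-H9 bond order of 0.53 and a C6-O3 bond order of 0.31. O3-C9 stands beside them with an O3-C9 bond order of 1.24.

How far has each bond come? C6-H9 stands at 33% of its change in bond order, C9-H9 stands at 44% of its change in bond order, and C6-O3 stands at 70% of its change in bond order. I compare the bond to O3 directly. At the transition state, C6-O3 is further along than C6-H9, and at the transition state, C9-H9 is less advanced than C6-O3. The carbon-oxygen cleavage thus runs ahead of the hydrogen transfer, against the guess that the two would proceed together.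

I close on the position of the saddle point. The three forming and breaking bonds have made 49% of their change in bond order on average at the transition state. The blind forecast that the transition state would be central holds: this is a central transition state.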